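`C=C[C:8]([CH:7]=[CH2:2])=[O:3].C1C[CH:1]=[CH:9]1>>C=C[C:8]1=[CH:7][CH2:2][C@H:9]2CC[C@H:1]2[O:3]1`

`C1CC1[C:8]([CH:7]=[CH2:2])=[O:3].C1C[CH:1]=[CH:9]1>>C1CC1[C:8]1=[CH:7][CH2:2][C@H:9]2CC[C@H:1]2[O:3]1`

Each of the two reactions drawn here, read from left to right, is a hetero-Diels-Alder reaction of a heterodiene with an alkene.

Common to the vinyl member and the cyclopropyl member is the alkene, cyclobutene, a ring of four carbons whose double bond joins C1 and C9. Common to both as well is the enone unit of the ketone: the carbonyl carbon C8 carries O3 and C7, and C7 is doubly bonded to the methylene end C2. The atoms C2, C7, C8 and O3 make up the heterodiene. In each reaction two new single bonds form: C2-C9 and O3-C1. Alongside them, C2-C7 drops to a single bond, C8-O3 drops to a single bond, C9-C1 drops to a single bond, and C7-C8 rises to a double bond; every pair of atoms bonded at the start stays bonded. The one group that differs is the remaining substituent on C8: a vinyl group in the vinyl member, whose ketone is divinyl ketone, and a cyclopropyl group, attached through one ring carbon, in the cyclopropyl member. C8 forms no new bond itself, and the group stands on this atom, next to O3, which does form one. Each product holds a new ring of six atoms, O3, C8, C7, C2, C9 and C1, fused to the four-membered ring and carrying the intact vinyl or cyclopropyl group on C8.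

The two barriers have the same kind of zero: the separated molecules; gaps of 1.0 kcal/mol or less are left uncalled; both media use one set of geometries, optimised in the gas phase; every barrier below is an electronic energy at B3LYP-D3(BJ)/def2-SVP.

In the gas phase one finds a barrier of 12.9 kcal/mol for the vinyl member and of 14.9 kcal/mol for the cyclopropyl member: the vinyl member has the lower barrier, by 2.0 kcal/mol.

In a conductor-like polarizable continuum model of toluene, the vinyl member has a barrier of 13.6 kcal/mol and the cyclopropyl member one of 15.7 kcal/mol: the two lie 2.1 kcal/mol apart, and the vinyl member has the lower barrier.

The barriers move by +0.7 kcal/mol for the vinyl member and by +0.8 kcal/mol for the cyclopropyl member between the gas phase and the conductor-like model of toluene; taken as the cyclopropyl member's barrier less the vinyl member's, the gap is +2.0 kcal/mol in the gas phase and +2.1 kcal/mol in the conductor-like model of toluene, a move of 0.1 kcal/mol.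

For the 110 pairs counted in this class, which 138 reactions make up, the median size of a barrier's move is 0.5 kcal/mol, that of a gap's move 0.2 kcal/mol; 0.6 kcal/mol or less is the move of eight gaps in ten; where the gap is called in the gas phase, in 65 pairs, the order holds in the conductor-like model of toluene in 63, turns in none and is too close to call in 2; this pair is one of those counted.

If a further pair of this class is in question, the gap in the gas phase stands for the gap in the conductor-like model of toluene, give or take 0.6 kcal/mol in eight cases of ten; against a gap's 0.2 kcal/mol, a barrier's own median move is 0.5 kcal/mol: twice as much or more; these numbers leave aside how near the continuum model comes to the truth.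

This pair's own move of the gap, 0.1 kcal/mol, lies within the 0.6 kcal/mol that covers eight cases of ten; the pair's order holds: the vinyl member has the lower barrier in the gas phase and in the conductor-like model of toluene.

How often such an estimate holds was counted on some computed cases of the class; for further cases it may hold less often.

Each member's transition state is the exo one; the endo paths are not compared here.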